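Start with what sits on the atoms that will react. In `FC(F)(F)[C:1]#[N+:3][O-:8]` the trifluoromethyl group sits on C1, C1 is joined to N3 by a triple bond, and N3 carries O8 at the end of the chain. In `c1coc([C:9]2=[CH:4]CCC2)n1` the alkene lies in a ring of five carbons. C9 carries an oxazole ring, attached through the carbon between that ring's nitrogen and oxygen, while C4 carries one hydrogen. The other three carbons of the ring are plain methylene groups.

C1 and O8 are the two ends of the chain, and C4 and C9 are the two ends of the alkene. There are two ways to pair them.

One pairing runs `FC(F)(F)[C:1]#[N+:3][O-:8].c1coc([C:9]2=[CH:4]CCC2)n1>>FC(F)(F)[C:1]1=[N:3][O:8][C@:9]2(c3ncco3)CCC[C@H:4]12`. C1-C4 and O8-C9 form, and O8 ends up on the carbon bearing the oxazole ring, with C1 on the carbon bearing the hydrogen. Call this path 1, with `FC(F)(F)C1=NO[C@]2(c3ncco3)CCC[C@H]12` as its product.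

The other pairing runs `FC(F)(F)[C:1]#[N+:3][O-:8].c1coc([C:9]2=[CH:4]CCC2)n1>>FC(F)(F)[C:1]1=[N:3][O:8][C@H:4]2CCC[C@@:9]12c1ncco1`. Here C1-C9 and O8-C4 form, and the places are swapped: C1 ends up on the carbon bearing the oxazole ring, and O8 on the carbon bearing the hydrogen. Call this path 2, with `FC(F)(F)C1=NO[C@H]2CCC[C@@]12c1ncco1` as its product.

Either way, a new ring of five atoms closes, made of C1, N3, O8 and the two alkene carbons. C4-C9 drops to a single bond, and C1-N3 is drawn triple on the left and double on the right. The trifluoromethyl group and the oxazole ring stay where they are in both drawings. All that differs is which end of the chain meets which end of the alkene.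

That leaves three open questions. How far have the new bonds come at each transition state? How high is each barrier above the same pair of separated molecules? And what sets the two transition states apart?

Take path 1. The five reacting atoms form a ring at the saddle point, and the optimised structure has lengths of 2.19 Å for C1-C4 and 2.67 Å for O8-C9 at the transition state of path 1. To judge how far those bonds have come, note that bond orders are Wiberg bond orders in the IAO basis, at B3LYP-D3(BJ)/def2-SVP. By that measure, on average the two forming bonds stand at 21% of their change in bond order at the transition state of path 1.

Now turn to the swapped pairing, which also has a ring of five reacting atoms at its saddle point. Here the calculation finds lengths of 2.27 Å for C1-C9 and 2.31 Å for O8-C4 at the transition state of path 2. By the same measure, on average the two forming bonds stand at 26% of their change in bond order.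

Next come the heights. Both paths begin from the same two molecules, so their barriers can stand side by side. The setting, unless another is named: electronic energy, ωB97M-V/def2-TZVP//B3LYP-D3(BJ)/def2-SVP, the gas phase, with a barrier measured from the separated molecules. Set against each other, the two transition states give this result: going from path 2 to path 1 lowers the barrier in electronic energy above the separated molecules at ωB97M-V/def2-TZVP//B3LYP-D3(BJ)/def2-SVP in the gas phase by 2.3 kcal/mol, from 11.7 kcal/mol to 9.4 kcal/mol. Path 1 is favoured over path 2, of the paths computed.

What about the two products? The reaction energy in electronic energy between the separate, relaxed molecules of the two sides at ωB97M-V/def2-TZVP//B3LYP-D3(BJ)/def2-SVP in the gas phase on path 2, -55.6 kcal/mol, and that on path 1, -56.4 kcal/mol, are about the same.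

Where do the transition states lie along their paths? In the calculation, the transition state is early in both paths. Do the two new bonds of each path keep pace with one another? The synchronicity at the transition state of path 2, 0.94, is larger than that at the transition state of path 1, 0.65.

One more comparison remains, from the method behind the geometries: the barrier in electronic energy above the separated molecules at B3LYP-D3(BJ)/def2-SVP in the gas phase on path 1, 3.0 kcal/mol, is lower than that on path 2, 6.6 kcal/mol.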